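The forecaster thought first of the trifluoromethyl group and of the ester group that would have to meet in one ring. The reaction in question is drawn as `FC(F)(F)[C:8]#[N+:5][O-:4].COC(=O)[CH:2]=[C:1](C)C>>COC(=O)[C@H:2]1[O:4][N:5]=[C:8](C(F)(F)F)[C:1]1(C)C`. As drawn, from left to right, this step is a 1,3-dipolar cycloaddition of a nitrile oxide to an alkene. Partner A is `[O-:4][N+:5]#[C:8]C(F)(F)F`, which bears O4, N5 and C8, and partner B is `COC(=O)[CH:2]=[C:1](C)C`, which bears C1 and C2.

In partner A the atoms run in a line from O4 through N5 to C8, with a formal negative charge on O4 and a formal positive charge on N5, and C8 carries the trifluoromethyl group. In partner B, C1 carries two methyl groups, while C2 carries a hydrogen and the ester group, and a double bond joins C1 to C2. Two bonds form, C8-C1 and O4-C2. The drawn product is a five-membered ring of C1, C2, O4, N5 and C8. Its C1-C2 bond drops to a single bond, and the ring has a double bond between N5 and C8.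

The forecaster pictured O4 as the small end of partner A. The forecaster judged that C8 would have to bond to the carbon bearing the two methyl groups. It expected those methyl groups to stretch C8-C1 at the transition state. It expected a polar match to shorten O4-C2, but was mistaken to see a match there, since O4 is the nucleophilic end of the nitrile oxide and the electrophilic end of the alkene is C1, not C2. The transition state should be early, with the two partners still well separated. To the forecaster the trifluoromethyl group would make partner A electron-poor. That should be a poor match for an electron-poor partner B and would push the barrier up. The forecaster argued that the two methyl groups on C1 would raise it further.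

What, then, does the structure at the top of the path look like? In the calculation, the path has a single stage, and the saddle point on it has a single imaginary frequency of 392i cm-1. How close have the partners come? The optimised structure has C8-C1 at 2.18 Å at the transition state. The forecast of 2.35 Å for C8-C1 came out 0.17 Å too long. The saddle point also has O4-C2 at 2.38 Å. The forecast of 2.20 Å for O4-C2 came out 0.18 Å too short. The finished ring has C8-C1 at 1.52 Å at the product end of the path and O4-C2 at 1.44 Å.

For the electronic side of the saddle point, by bond order is meant the Wiberg bond order in the IAO basis, by charge the IAO charge, at B3LYP-D3(BJ)/def2-SVP. The structure has C8-C1 with a bond order of 0.32 at the transition state and O4-C2 with a bond order of 0.20. Bonds already present in the reactants appear as C8-N5 with a bond order of 2.05, C1-C2 with a bond order of 1.51 and O4-N5 with a bond order of 1.47. Measured along the path, C8-C1 has made 33% of its change in bond order, and O4-C2 has made 22% of its change in bond order. The two forming bonds have made 27% of their change in bond order on average, and the structure has a synchronicity of 0.79 at the transition state. The motion across the saddle point can be read as well: of the stretching of the two forming bonds in the imaginary mode, C8-C1 makes up 66%. As to where on the path the saddle point lies, the blind forecast that the transition state would be early holds: the transition state is early.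

The setting, unless another is named: free energy (low modes after Grimme, 1 atm), B3LYP-D3(BJ)/def2-TZVP//B3LYP-D3(BJ)/def2-SVP, the gas phase, with a barrier measured from the separated molecules.

Reaching the saddle point costs each partner a change of shape, and the electronic distortion energy of partner B at B3LYP-D3(BJ)/def2-SVP in the gas phase, 7.7 kcal/mol, is smaller than that of partner A, 19.6 kcal/mol. Held in those shapes, the two partners meet with an electronic interaction energy of -18.5 kcal/mol between the two distorted partners at the transition state at B3LYP-D3(BJ)/def2-SVP in the gas phase. The climb comes out as a barrier of 8.9 kcal/mol at B3LYP-D3(BJ)/def2-SVP in the gas phase, in electronic energy, above the separated molecules.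

The next question is what a surrounding medium does to that climb. At B3LYP-D3(BJ)/def2-SVP, in electronic energy, the SMD (solvation model based on density) continuum model of acetonitrile in place of the gas phase raises the barrier, counted from the separated molecules, by 1.3 kcal/mol. For comparison, at B3LYP-D3(BJ)/def2-SVP, in electronic energy, the SMD (solvation model based on density) continuum model of toluene in place of the gas phase raises the barrier, counted from the separated molecules, by 1.4 kcal/mol.

The path ends at the drawn ring, with a reaction energy of -17.4 kcal/mol at B3LYP-D3(BJ)/def2-TZVP//B3LYP-D3(BJ)/def2-SVP in the gas phase, in free energy (low modes after Grimme, 1 atm), between the separate, relaxed molecules of the two sides.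

How high is the saddle point in free energy? Level after level on the same structures (the saddle point and the minima on both sides, from B3LYP-D3(BJ)/def2-SVP), the barrier in free energy (low modes after Grimme, 1 atm) above the separated molecules in the gas phase reads 24.5 kcal/mol at B3LYP-D3(BJ)/def2-SVP, 31.6 kcal/mol at B3LYP/6-31G(d), 29.6 kcal/mol at M06-2X/6-311+G(d,p), 32.8 kcal/mol at ωB97X-D/def2-TZVP and 28.7 kcal/mol at B3LYP-D3(BJ)/def2-TZVP. The blind forecast of 26.5 kcal/mol for the barrier in free energy (low modes after Grimme, 1 atm) above the separated molecules at B3LYP-D3(BJ)/def2-TZVP//B3LYP-D3(BJ)/def2-SVP in the gas phase came out 2.2 kcal/mol too low. For steps of this kind the more reliable ωB97M-V/def2-TZVP puts the reaction energy about 12 kcal/mol lower than B3LYP-D3(BJ)/def2-TZVP does, which would make it about -29 kcal/mol in free energy for this step.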